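A: In `Fc1ccc(-[n:4]2[n:7][n:3][c:5](-c3ccccc3)[n:6]2)cc1>>Fc1ccc([N-:4][N+:6]#[C:5]c2ccccc2)cc1.[N:7]#[N:3]`, two bonds have to break, C5-N3 and N4-N7, and no new bond has to be made.

B: Read the ring for me, atom by atom.

A: It has five members: N4, N7, N3, C5 and N6, which makes four nitrogens and one carbon. N4 carries the fluorophenyl group and C5 the phenyl group. N6 stands between C5 and N4, and N7 and N3 complete the ring on the other side.

B: Name the step.

A: As drawn, from left to right, this step is a loss of dinitrogen from a 2,5-disubstituted tetrazole to a nitrile imine.

B: Now the two fragments, as drawn.

A: N7 and N3 leave as `N#N`, joined by a triple bond. N4, N6 and C5 stay in `Fc1ccc([N-:4][N+:6]#[C:5]c2ccccc2)cc1`, with N6 joined to both of the others. As drawn, N4 has a formal negative charge, N6 has a formal positive charge, and a triple bond joins N6 to C5.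

B: Fix the terms for the path, then.

A: Energies are given in electronic energy at B3LYP-D3(BJ)/def2-SVP in the gas phase, unless something else is named, and a barrier is counted from the minimum at the reactant end of the path. By bond order is meant the Wiberg bond order in the IAO basis, by charge the IAO charge. The path runs in one stage.

B: Take C5-N3 and N4-N7, the two bonds that break. How do they stand near the reactant end of the path?

A: 2% into the stretch of the path in which the bonds change, the electronic energy at B3LYP-D3(BJ)/def2-SVP in the gas phase stands at 11.0 kcal/mol above the minimum at the reactant end of the path; C5-N3 is 1.37 Å long (bond order 1.26), N4-N7 is 1.44 Å long (1.15).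

B: N7 is bonded to N4, and N3 to C5. Do these two bonds break together or one after the other?

A: Along the path N4-N7 changes before C5-N3. N4-N7 is half changed at 28% of the stretch of the path in which the bonds change, and C5-N3 is half changed at 54% of that stretch.

B: Where does the transition state lie on that stretch?

A: The transition state comes at 59% of that stretch, and judged by how far the bond changes have come, the transition state is late.

B: What are C5-N3 and N4-N7 like at that point?

A: 59% into the stretch of the path in which the bonds change, the electronic energy at B3LYP-D3(BJ)/def2-SVP in the gas phase stands at 38.5 kcal/mol above the minimum at the reactant end of the path; C5-N3 is 1.79 Å long (bond order 0.52), N4-N7 is 2.22 Å long (0.28). At 59% of that stretch the path is not yet at its end: the energy there lies 20.0 kcal/mol above the minimum at the product end of the path. The calculation finds a reaction energy in electronic energy between the minima at the two ends of the path at B3LYP-D3(BJ)/def2-SVP in the gas phase that comes to 18.5 kcal/mol.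

B: How high is the barrier for the step?

A: The calculation puts the step at a 38.5 kcal/mol barrier in electronic energy above the minimum at the reactant end of the path at B3LYP-D3(BJ)/def2-SVP in the gas phase. Right beside it stands a 47.1 kcal/mol barrier in electronic energy above the minimum at the reactant end of the path at ωB97M-V/def2-TZVP//B3LYP-D3(BJ)/def2-SVP in the gas phase.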